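`C/[CH:4]=[CH:2]/[CH:8]=[CH2:9].O=[N+]([O-])[C:3]#[C:6]C(F)(F)F>>C[C@H:4]1[CH:2]=[CH:8][CH2:9][C:6](C(F)(F)F)=[C:3]1[N+](=O)[O-]`

`Br/[CH:4]=[CH:2]/[CH:8]=[CH2:9].O=[N+]([O-])[C:3]#[C:6]C(F)(F)F>>O=[N+]([O-])[C:3]1=[C:6](C(F)(F)F)[CH2:9][CH:8]=[CH:2][C@H:4]1Br`

Read from left to right, both reactions drawn here are of one class: each is a Diels-Alder reaction with an alkyne as the dienophile.

What stays the same in both reactions is the alkyne and the carbon frame of the diene. The alkyne has C3 and C6 joined by a triple bond, with a nitro group on C3 and a trifluoromethyl group on C6. The diene is a chain of four carbons, C9, C8, C2 and C4, with double bonds between C9 and C8 and between C2 and C4; C9 is a bare methylene end. Two bonds form, the same two in both reactions: C9-C6 and C4-C3. No bond breaks outright. C9-C8 and C2-C4 each drop to a single bond, C8-C2 rises to a double bond, and C6-C3 drops to a double bond. The one group that differs stands on C4: a methyl group in the methyl member, a bromine atom in the bromo member. C4 is one of the atoms that gain a new bond, so the changed group sits directly on a reacting carbon. Each product is a six-membered carbon ring with double bonds between C8 and C2 and between C6 and C3. In that ring, C9 is a methylene between C8 and C6, and C4 carries a hydrogen and the changed group, next to the nitro-bearing C3.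

Both levels use one set of geometries, optimised at B3LYP-D3(BJ)/def2-SVP; either member's barrier starts from the separated molecules; at 1.0 kcal/mol or less a gap counts as too close to call; the kind of energy and the medium stay the same throughout: electronic energy, in the gas phase.

At M06-2X/def2-TZVP one finds a barrier of 5.5 kcal/mol for the methyl member and of 8.8 kcal/mol for the bromo member: the two lie 3.3 kcal/mol apart, and the methyl member has the lower barrier.

The methyl member comes to a barrier of 6.7 kcal/mol at ωB97M-V/def2-TZVP, the bromo member to one of 9.7 kcal/mol, a gap of 3.0 kcal/mol with the methyl member as the lower.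

The methyl member's barrier moves by +1.2 kcal/mol from M06-2X/def2-TZVP to ωB97M-V/def2-TZVP, the bromo member's by +0.9 kcal/mol; the bromo member's barrier less the methyl member's makes a gap of +3.3 kcal/mol before the change and of +3.0 kcal/mol after, a move of 0.3 kcal/mol.

Across 248 counted pairs of 278 reactions in this class, barriers move by 0.4 kcal/mol in the median, gaps by 0.2 kcal/mol, each taken without its sign; in eight of ten pairs the gap moves by 0.4 kcal/mol at most; the order that is called at M06-2X/def2-TZVP, in 150 pairs, stands at ωB97M-V/def2-TZVP in 142, is turned round in none and is too close to call in 8; this pair is one of those counted.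

As for a further pair of this class, the gap at M06-2X/def2-TZVP carries over to ωB97M-V/def2-TZVP as it is, within 0.4 kcal/mol in eight cases of ten; a barrier by itself moves by 0.4 kcal/mol in the median, at least twice as far as a gap (0.2 kcal/mol); the 0.4 kcal/mol comes from the spread of the gaps' moves and says nothing of the error of either level.

For this pair the gap's move is 0.3 kcal/mol: within the 0.4 kcal/mol that covers eight cases of ten; the order of the two holds, with the methyl member the lower at M06-2X/def2-TZVP as at ωB97M-V/def2-TZVP.

How often such an estimate holds was counted on some computed cases of the class; for further cases it may hold less often.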